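The forecaster's first thought was that you should read this step as a hydrogen hopping from a carbon to the atom next door. Look at the reactant with me, `C1O[CH:3]=[N:7][C@H]2C[C@@H]12`. C3 sits in a six-membered ring between the ring oxygen and N7, to which it is drawn with a double bond, and it carries H3. A cyclopropane is fused to the other side of that ring. In the product, `C1[O+]=[C-:3][NH:7][C@H]2C[C@@H]12`, the former H3 stands on N7. What has to happen? C3-H3 breaks, N7-H3 forms, and the three reacting atoms make up a ring of three atoms at the saddle point. C3 ends up with only two neighbours, drawn with a negative formal charge next to a positively charged oxygen.

How did the forecast go on from there? The forecaster reasoned that a carbon left with two bonds would be much poorer in energy than the carbon it started as. It expected help from the neighbouring oxygen and nitrogen lone pairs, but it thought that this help would not make up the loss. The product should therefore lie high above the reactant, and the barrier was expected to lie higher still. The forecaster argued that the hydrogen in a tight three-centred arrangement would be held only weakly by both partners. It also thought that the lone pair on N7 would have to rehybridize on the way.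

And the look of the transition state? The forecaster reasoned that a saddle point on so steep a climb should look like the product. It expected C3-H3 to be considerably stretched and N7-H3 to be already fairly short.

Now to the calculation, geometry ahead of energy. On the course of the path, the path has a single stage. You start from C3-H3 measuring 1.10 Å at the reactant end of the path, and you finish with N7-H3 measuring 1.01 Å at the product end of the path. Between them, the saddle point shows lengths of 1.27 Å for N7-H3 and 1.29 Å for C3-H3 at the transition state.

How far have the bonds changed there? A word on the measures is needed: the bond orders are of Wiberg's kind, in the IAO basis and the charges are IAO charges. The calculation gives a bond order of 0.39 for N7-H3 at the transition state and a bond order of 0.47 for C3-H3. For the bond between carbon and nitrogen it gives a bond order of 1.63 for C3-N7. Expressed as progress, on average the two forming and breaking bonds stand at 46% of their change in bond order.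

What about the charges? H3 sets out with a charge of 0.14 e on H3 at the reactant end of the path, and C3 with a charge of 0.19 e on C3. At the saddle point the calculation finds a charge of 0.30 e on H3 at the transition state and a charge of 0.01 e on C3.

Now you need the energies, and with them a convention: the level is B3LYP-D3(BJ)/def2-SVP in the gas phase and the energies are given in electronic energy, unless something else is named; a barrier is counted from the minimum at the reactant end of the path. How high is the product? The calculation gives a reaction energy of 31.5 kcal/mol in electronic energy between the minima at the two ends of the path at B3LYP-D3(BJ)/def2-SVP in the gas phase. How high is the saddle point? Across the methods, the same saddle point gives a barrier in electronic energy above the minimum at the reactant end of the path in the gas phase of 75.8 kcal/mol at M06-2X/def2-TZVP, 74.7 kcal/mol at ωB97M-V/def2-TZVP and 76.1 kcal/mol at B3LYP-D3(BJ)/def2-SVP.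

That leaves the guesses, which we take one at a time. On the height of the climb, the blind forecast of 72.0 kcal/mol for the barrier in electronic energy above the minimum at the reactant end of the path at B3LYP-D3(BJ)/def2-SVP in the gas phase came out 4.1 kcal/mol too low. On the forming bond, the blind forecast of 1.28 Å for N7-H3 at the transition state came out 0.01 Å too long, which counts as a hit. On the breaking bond, the forecast of 1.38 Å for C3-H3 came out 0.09 Å too long, which counts as a hit. On where the saddle point lies along the path, the blind forecast that the transition state would be late does not hold: the saddle point is central.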